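The forecaster had before it two drawn molecules, the ring they make, and the list of bonds that change; it had no geometry, no energy and no orbital of the calculation. What the drawings show is this: partner A is `CC(C)[C:7]#[N+:1][O-:6]`, which bears N1, O6 and C7, and partner B is `[CH2:3]=[C:8](C)C=O`, which bears C3 and C8. In the product `CC(C)[C:7]1=[N:1][O:6][CH2:3][C@@:8]1(C)C=O` these five labelled atoms make up a five-membered ring. C7-C8 forms and O6-C3 forms. C8 carries a methyl group and the formyl group, and C7 carries the isopropyl group, so the new carbon-carbon bond turns C8 into a carbon with four carbon neighbours. C3 is the methylene end of the alkene.

From this the forecaster reasoned toward a barrier. It argued that joining C7 to the fully substituted C8 should be the demanding way to orient the two molecules. The forecaster thought that the carbon end of the dipole would prefer the methylene carbon C3, which in this orientation would go to the oxygen. Both considerations, the forecaster concluded, should push the barrier up compared with the other orientation.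

On the geometry, the forecaster assumed that the carbon-carbon bond of such an addition would ordinarily be the further developed of the two. It reasoned that the substitution at C8 and the electronic mismatch should stretch C7-C8, and that O6-C3 should thereby catch up. The two distances were expected to lie close to one another, with C7-C8 expected to be slightly the longer. The forecaster judged that trading a pi bond and a dipole for two sigma bonds should release much energy, and that the saddle point should therefore come early.

Now to the optimised structures. At the saddle point the reacting atoms form a ring of five atoms, with the formyl group s-trans to the reacting C8-C3 double bond. In the calculation the path runs in one stage, and along the path O6-C3 and C7-C8 change together. The carbon-carbon contact comes out as C7-C8 measuring 2.24 Å at the transition state, against C7-C8 measuring 1.54 Å at the product end of the path. The blind forecast of 2.32 Å for C7-C8 at the transition state came out 0.08 Å too long, which counts as a hit. The carbon-oxygen contact is found as O6-C3 measuring 2.11 Å, to be set beside O6-C3 measuring 1.44 Å at the product end of the path. For this second distance, the blind forecast of 2.24 Å for O6-C3 at the transition state came out 0.13 Å too long, which counts as a hit.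

The frontier orbitals of the separate molecules can be placed next to this geometry: the computed levels yield a gap of 5.0 eV from the HOMO of partner A to the LUMO of partner B at B3LYP-D3(BJ)/def2-SVP and a gap of 7.7 eV from the HOMO of partner B to the LUMO of partner A at B3LYP-D3(BJ)/def2-SVP.

How high does the saddle point lie? A convention is needed here: what follows is electronic energy at ωB97M-V/def2-TZVP on geometries from B3LYP-D3(BJ)/def2-SVP in the gas phase wherever nothing else is named, with each barrier counted from the separated molecules. The two molecules reach the five-atom ring over a 10.4 kcal/mol barrier in electronic energy above the separated molecules at ωB97M-V/def2-TZVP//B3LYP-D3(BJ)/def2-SVP in the gas phase. On the height of that climb, the blind forecast of 16.0 kcal/mol for the barrier in electronic energy above the separated molecules at ωB97M-V/def2-TZVP//B3LYP-D3(BJ)/def2-SVP in the gas phase came out 5.6 kcal/mol too high. Beyond the saddle point the ring closes with a reaction energy in electronic energy between the separate, relaxed molecules of the two sides at ωB97M-V/def2-TZVP//B3LYP-D3(BJ)/def2-SVP in the gas phase that comes to -42.4 kcal/mol.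

There remains the question of where along the path the saddle point stands, which is one of bond orders. Throughout, bond orders are Wiberg bond orders in the IAO basis and charges are IAO charges, at B3LYP-D3(BJ)/def2-SVP. The forming bonds show a C7-C8 bond order of 0.27 at the transition state and an O6-C3 bond order of 0.33. Among the bonds already present, the optimised saddle point has a C7-N1 bond order of 2.12, a C8-C3 bond order of 1.49 and an N1-O6 bond order of 1.36. Expressed as progress, on average the two forming bonds stand at 31% of their change in bond order. As to the position of the transition state, the blind forecast that the transition state would be early holds: the saddle point is early.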